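`CCO[C:8]1=[C:6](OC)[C@H:7]2CC[C@@H:1]1[C:4]2=[O:5]`

The ketone carbon C4, double-bonded to O5, bridges the ring carbons C1 and C7. C1 is bonded to C8, which bears an ethoxy group, and C7 is bonded to C6, which bears a methoxy group. C6 and C8 share a double bond, and two methylene groups link C1 to C7. The step as drawn is `CCO[C:8]1=[C:6](OC)[C@H:7]2CC[C@@H:1]1[C:4]2=[O:5]>>CCO[C:8]1=[CH:1]CC[CH:7]=[C:6]1OC.[C-:4]#[O+:5]`. As drawn, from left to right, this step is a cheletropic loss of carbon monoxide from a cyclic ketone to a diene. C7-C4 and C1-C4 break, and C4 leaves with O5 as carbon monoxide. C7-C6 rises to a double bond, C8-C1 rises to a double bond, C4-O5 rises to a triple bond, and C6-C8 drops to a single bond.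

From the structures one would expect the pinched carbonyl bridge to ease its geometry already along the path. The forecaster reasoned that conjugation in the developing diene would help. It also reasoned that the two alkoxy groups would donate electron density into the forming pi system. An early transition state was therefore expected to keep the barrier down. The forecaster judged that relief of the bridge and the gain of conjugation would favour the products. It assumed that carbon monoxide and the new pi bond would only partly repay the two lost carbon-carbon bonds. On balance the step should be clearly downhill.

To put a height on the saddle point, a convention comes first: unless something else is named, an energy here is an electronic energy at ωB97M-V/def2-TZVP on geometries from B3LYP-D3(BJ)/def2-SVP in the gas phase, and a barrier is counted from the reactant at its lowest located minimum. The calculation finds a barrier in electronic energy above the reactant at its lowest located minimum at ωB97M-V/def2-TZVP//B3LYP-D3(BJ)/def2-SVP in the gas phase that comes to 39.0 kcal/mol. The blind forecast of 22.0 kcal/mol for the barrier in electronic energy above the reactant at its lowest located minimum at ωB97M-V/def2-TZVP//B3LYP-D3(BJ)/def2-SVP in the gas phase was 17.0 kcal/mol too low.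

The next kind of energy brings in zero-point motion, with a barrier in electronic energy with zero-point energy above the reactant at its lowest located minimum at ωB97M-V/def2-TZVP//B3LYP-D3(BJ)/def2-SVP in the gas phase that comes to 36.9 kcal/mol. Enthalpy comes next, as a barrier in enthalpy above the reactant at its lowest located minimum at ωB97M-V/def2-TZVP//B3LYP-D3(BJ)/def2-SVP in the gas phase that comes to 37.1 kcal/mol. The harmonic treatment of free energy gives a barrier in free energy (harmonic, 1 atm) above the reactant at its lowest located minimum at ωB97M-V/def2-TZVP//B3LYP-D3(BJ)/def2-SVP in the gas phase that comes to 36.9 kcal/mol.

The treatment of low modes after Grimme gives each vibration an entropy between that of a harmonic oscillator and that of a free rotor, closer to the rotor the softer the vibration, while zero-point energy and enthalpy stay harmonic. This treatment gives a barrier in free energy (low modes after Grimme, 1 atm) above the reactant at its lowest located minimum at ωB97M-V/def2-TZVP//B3LYP-D3(BJ)/def2-SVP in the gas phase that comes to 36.7 kcal/mol. A change of standard state in the harmonic treatment gives a barrier in free energy (harmonic, 1 M) above the reactant at its lowest located minimum at ωB97M-V/def2-TZVP//B3LYP-D3(BJ)/def2-SVP in the gas phase that comes to 36.9 kcal/mol. The same change with Grimme's low modes gives a barrier in free energy (low modes after Grimme, 1 M) above the reactant at its lowest located minimum at ωB97M-V/def2-TZVP//B3LYP-D3(BJ)/def2-SVP in the gas phase that comes to 36.7 kcal/mol.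

The count can also start elsewhere, and the path's own end gives a barrier in electronic energy above the minimum at the reactant end of the path at ωB97M-V/def2-TZVP//B3LYP-D3(BJ)/def2-SVP in the gas phase that comes to 36.6 kcal/mol.

The path ends with a 1.3 kcal/mol reaction energy in electronic energy between the minima at the two ends of the path at B3LYP-D3(BJ)/def2-SVP in the gas phase. The same two ends also show a -0.7 kcal/mol reaction energy in electronic energy between the minima at the two ends of the path at ωB97M-V/def2-TZVP//B3LYP-D3(BJ)/def2-SVP in the gas phase. Then comes a 3.0 kcal/mol reaction energy in electronic energy between the separate, relaxed molecules of the two sides at ωB97M-V/def2-TZVP//B3LYP-D3(BJ)/def2-SVP in the gas phase. The blind forecast of -14.0 kcal/mol for the reaction energy in electronic energy between the separate, relaxed molecules of the two sides at ωB97M-V/def2-TZVP//B3LYP-D3(BJ)/def2-SVP in the gas phase was 17.0 kcal/mol too low.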